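`COC(=O)[C:6]1=[C:2](C)[CH2:8][S@@:9](=O)[O:3][CH2:4]1`

Six atoms carry this step: C6, C2, C8, S9, O3 and C4, joined in that sequence and closed by the bond from C4 back to C6. They make up the whole ring of the reactant, a ring of six atoms with one carbon-carbon double bond, C6 to C2, and with sulfur and oxygen side by side. C6 bears the ester group, C2 a methyl group, and S9 a further oxygen outside the ring. C8 and C4 are the two methylene carbons of the ring, C8 bonded to sulfur and C4 to oxygen.

The reaction as drawn is `COC(=O)[C:6]1=[C:2](C)[CH2:8][S@@:9](=O)[O:3][CH2:4]1>>COC(=O)[C:6]([C:2](C)=[CH2:8])=[CH2:4].O=[S:9]=[O:3]`. As drawn, from left to right, this step is a retro-hetero-Diels-Alder loss of sulfur dioxide from a sultine to a diene.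

Read from the structures, two bonds of the ring break, C8-S9 and C4-O3. On the carbon side, C2-C6 drops to a single bond, and C8-C2 and C6-C4 each rise to a double bond. The four carbons leave as a chain with methylene ends at C8 and C4, the ester group on C6 and the methyl group on C2. On the sulfur side, O3-S9 rises to a double bond, and S9, O3 and the further oxygen leave as sulfur dioxide. S9 is a stereocentre as drawn, and it is no stereocentre in the product.

What the drawing leaves open is how high the path climbs and where on it the transition state stands. Two conventions apply to the numbers that answer this. Unless something else is named, an energy here is an electronic energy at B3LYP-D3(BJ)/def2-SVP in the gas phase and a barrier is counted from the minimum at the reactant end of the path. The bond orders are of Wiberg's kind, in the IAO basis.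

The path can be read at the two bonds that break, C8-S9 and C4-O3. Where do these two bonds stand on the way up? 23% into the stretch of the path in which the bonds change, the electronic energy at B3LYP-D3(BJ)/def2-SVP in the gas phase stands at 10.8 kcal/mol above the minimum at the reactant end of the path; C8-S9 is 2.18 Å long (bond order 0.57), C4-O3 is 1.64 Å long (0.75).

Where does the transition state lie? 44% of the stretch of the path in which the bonds change lies before the transition state. How high is the barrier at that point? The calculation gives a 17.4 kcal/mol barrier at B3LYP-D3(BJ)/def2-SVP in the gas phase, in electronic energy, above the minimum at the reactant end of the path. Beside it stands a 20.9 kcal/mol barrier at ωB97M-V/def2-TZVP//B3LYP-D3(BJ)/def2-SVP in the gas phase, in electronic energy, above the minimum at the reactant end of the path.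

In the calculation, the reacting atoms form a ring of six atoms at the transition state, and its shape is endo. How far have the two breaking bonds come at the saddle point? The two breaking bonds have made 57% of their change in bond order at the transition state, on average: by that measure (under 40% early, over 60% late) it is central; where it lies on the way, in per cent of the stretch, is another measure. The path runs in one stage.

Beyond the saddle point the same four atoms, C8, S9, C4 and O3, remain the ones to look at. 97% into the stretch of the path in which the bonds change, the electronic energy at B3LYP-D3(BJ)/def2-SVP in the gas phase stands at 10.5 kcal/mol above the minimum at the reactant end of the path; C8-S9 is 2.76 Å long (bond order 0.10), C4-O3 is 2.64 Å long (0.05). The step carries a reaction energy of 8.7 kcal/mol at B3LYP-D3(BJ)/def2-SVP in the gas phase, in electronic energy, between the minima at the two ends of the path.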